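Notes to self on a ring closure that can go two ways. Start with the drawing. The alkene is `CC(=O)O[CH:4]=[C:3](C)C`: C4 carries one hydrogen and the acetoxy group, joined through its ester oxygen, and C3 carries two methyl groups and no hydrogen. The other molecule is `[CH:6]#[N+:2][S-:7]`, a chain of three heavy atoms: C6 with its one hydrogen, N2 in the middle with a formal plus charge, and S7 at the other end with a formal minus charge. As drawn, C6 is triple-bonded to N2, and S7 is single-bonded to N2. Nothing else is attached to this molecule. The two ends of the chain can meet the two alkene carbons in two pairings.

One way: `[CH:6]#[N+:2][S-:7].CC(=O)O[CH:4]=[C:3](C)C>>CC(=O)O[C@@H:4]1[CH:6]=[N:2][S:7][C:3]1(C)C`. Here C6-C4 forms and S7-C3 forms, and the carbon with the two methyl groups ends up on sulfur. The other way: `[CH:6]#[N+:2][S-:7].CC(=O)O[CH:4]=[C:3](C)C>>CC(=O)O[C@H:4]1[S:7][N:2]=[CH:6][C:3]1(C)C`. Here C6-C3 forms and S7-C4 forms, and the carbon with the two methyl groups ends up on C6. Two bonds form on each way. In both drawings the alkene bond between C3 and C4 drops to a single bond. N2 is drawn double-bonded to C6 and single-bonded to S7 in both products. Either product holds a ring of five atoms. The acetoxy group stands next to C6 in `CC(=O)O[C@@H:4]1[CH:6]=[N:2][S:7][C:3]1(C)C` and next to S7 in `CC(=O)O[C@H]1SN=CC1(C)C`.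

From the structures alone, the forecaster expected two effects to pull against each other. It reasoned that donation from the acetoxy oxygen would favour C6 at C3 and send sulfur to C4. The forecaster judged that this donation would be weak because the oxygen lone pair would be delocalized into the carbonyl. The forecaster argued that a short carbon-carbon bond to C3 would demand a tight approach. The forecaster thought that the two methyl groups on C3 would be best accommodated at the long bond from sulfur, and that the small C6 would take C4. The forecaster expected that the path with the methyl-bearing carbon at sulfur would have the lower barrier.

What follows is electronic energy at ωB97M-V/def2-TZVP on geometries from B3LYP-D3(BJ)/def2-SVP in the gas phase wherever nothing else is named, with each barrier counted from the separated molecules. The blind forecast that the methyl-bearing carbon at sulfur path would have the lower barrier does not hold: the barrier in electronic energy above the separated molecules at ωB97M-V/def2-TZVP//B3LYP-D3(BJ)/def2-SVP in the gas phase on the methyl-bearing carbon at carbon path, 11.0 kcal/mol, and that on the methyl-bearing carbon at sulfur path, 11.3 kcal/mol, are about the same.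

Now the two forming bonds, one way at a time. The calculation has 2.17 Å for C6-C4 and 2.86 Å for S7-C3 at the transition state of the methyl-bearing carbon at sulfur path. For the rival way, the optimised structure has 2.19 Å for C6-C3 and 2.91 Å for S7-C4 at the transition state of the methyl-bearing carbon at carbon path.

A convention to keep in mind from here on: bond orders are Wiberg bond orders in the IAO basis and charges are IAO charges, at B3LYP-D3(BJ)/def2-SVP. Next question: how far along the path do these two structures stand? The transition state is early in both paths.

Then the alkene carbons, one way at a time. One structure shows C4 with a charge of 0.00 e at the transition state of the methyl-bearing carbon at sulfur path and C3 with a charge of 0.04 e. Its rival shows C3 with a charge of -0.02 e at the transition state of the methyl-bearing carbon at carbon path and C4 with a charge of 0.05 e. At the two ends of the three-atom chain, the two paths are about the same in the charge on C6 and the charge on S7, all at the transition state.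

Now the two ring products, each set against the separate starting molecules. The reaction energy in electronic energy between the separate, relaxed molecules of the two sides at ωB97M-V/def2-TZVP//B3LYP-D3(BJ)/def2-SVP in the gas phase on the methyl-bearing carbon at carbon path, -53.0 kcal/mol, is lower than that on the methyl-bearing carbon at sulfur path, -51.1 kcal/mol.

Back to the two barriers and the gap between them: the barrier in electronic energy above the separated molecules at ωB97M-V/def2-TZVP//B3LYP-D3(BJ)/def2-SVP in the gas phase of the methyl-bearing carbon at sulfur path and that of the methyl-bearing carbon at carbon path lie 0.3 kcal/mol apart, which counts as about the same. The methyl-bearing carbon at carbon path and the methyl-bearing carbon at sulfur path lie too close to name a winner.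

One comparison goes at the end of these notes: the barrier in electronic energy above the separated molecules at B3LYP-D3(BJ)/def2-SVP in the gas phase on the methyl-bearing carbon at carbon path, 6.0 kcal/mol, and that on the methyl-bearing carbon at sulfur path, 6.5 kcal/mol, are about the same.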